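Two bonds have to be made in `C[C:8]([CH:2]=[CH2:4])=[CH2:6].C[C:9](C)=[CH:7]C(=O)C(F)(F)F>>C[C:8]1=[CH:2][CH2:4][C:9](C)(C)[C@@H:7](C(=O)C(F)(F)F)[CH2:6]1`: C4-C9 and C6-C7. C4-C2 drops to a single bond, C8-C6 drops to a single bond and C9-C7 drops to a single bond, while C2-C8 rises to a double bond. The chain C4, C2, C8, C6 belongs to `[CH2:4]=[CH:2][C:8](=[CH2:6])C`, and the pair C9 and C7 belongs to `C[C:9](C)=[CH:7]C(=O)C(F)(F)F`. C4 attaches to C9, the carbon with two methyl groups. C6 attaches to C7, the carbon with the trifluoroacetyl group. The product carries a ring of six atoms, with a methyl group still on C8.

The step drawn here, read from left to right, is a Diels-Alder reaction.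

The transition state of this path is endo, with the trifluoroacetyl group as the reference group, and s-cis. How high does that saddle point lie, and how many numbers can answer this for one and the same structure?

A convention comes first: unless something else is named, an energy here is an electronic energy at ωB97M-V/def2-TZVP on geometries from B3LYP-D3(BJ)/def2-SVP in the gas phase and a barrier is counted from the separated molecules. For this step the calculation arrives at a 19.1 kcal/mol barrier in electronic energy above the separated molecules at ωB97M-V/def2-TZVP//B3LYP-D3(BJ)/def2-SVP in the gas phase.

The structures stay the same through everything that comes next; only the energy attached to them changes, one term at a time, starting from this bare electronic energy. What does the vibrational ground state add? Zero-point energy is the vibrational energy that a molecule keeps even in its vibrational ground state. With this term the step carries a 20.9 kcal/mol barrier in electronic energy with zero-point energy above the separated molecules at ωB97M-V/def2-TZVP//B3LYP-D3(BJ)/def2-SVP in the gas phase. At B3LYP-D3(BJ)/def2-SVP in the gas phase, electronic energy with zero-point energy in place of electronic energy raises the barrier, counted from the separated molecules, by 1.8 kcal/mol.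

Enthalpy is the next kind along the way. What does the barrier look like there? The step has a 20.0 kcal/mol barrier in enthalpy above the separated molecules at ωB97M-V/def2-TZVP//B3LYP-D3(BJ)/def2-SVP in the gas phase. At B3LYP-D3(BJ)/def2-SVP in the gas phase, enthalpy in place of electronic energy moves the barrier, counted from the separated molecules, by 0.9 kcal/mol: the two values count as about the same.

And what happens in free energy? Here the calculation puts the step at a 35.5 kcal/mol barrier in free energy (harmonic, 1 atm) above the separated molecules at ωB97M-V/def2-TZVP//B3LYP-D3(BJ)/def2-SVP in the gas phase. At B3LYP-D3(BJ)/def2-SVP in the gas phase, free energy (harmonic, 1 atm) in place of electronic energy raises the barrier, counted from the separated molecules, by 16.4 kcal/mol.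

Does the handling of the low vibrational modes alter that answer? With those modes treated after Grimme, the step comes to a 35.7 kcal/mol barrier in free energy (low modes after Grimme, 1 atm) above the separated molecules at ωB97M-V/def2-TZVP//B3LYP-D3(BJ)/def2-SVP in the gas phase. At B3LYP-D3(BJ)/def2-SVP in the gas phase, free energy (low modes after Grimme, 1 atm) in place of electronic energy raises the barrier, counted from the separated molecules, by 16.6 kcal/mol.

The standard state is the remaining question, and it can be asked of both treatments of the low modes. In the harmonic treatment the climb comes out as a 33.6 kcal/mol barrier in free energy (harmonic, 1 M) above the separated molecules at ωB97M-V/def2-TZVP//B3LYP-D3(BJ)/def2-SVP in the gas phase. At B3LYP-D3(BJ)/def2-SVP in the gas phase, free energy (harmonic, 1 M) in place of electronic energy raises the barrier, counted from the separated molecules, by 14.5 kcal/mol. With the Grimme treatment the step shows a 33.8 kcal/mol barrier in free energy (low modes after Grimme, 1 M) above the separated molecules at ωB97M-V/def2-TZVP//B3LYP-D3(BJ)/def2-SVP in the gas phase. At B3LYP-D3(BJ)/def2-SVP in the gas phase, free energy (low modes after Grimme, 1 M) in place of electronic energy raises the barrier, counted from the separated molecules, by 14.7 kcal/mol.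

Where does the step lead once the saddle point is passed?

The path has a -32.9 kcal/mol reaction energy in electronic energy between the minima at the two ends of the path at B3LYP-D3(BJ)/def2-SVP in the gas phase.

The path has a -37.7 kcal/mol reaction energy in electronic energy between the minima at the two ends of the path at ωB97M-V/def2-TZVP//B3LYP-D3(BJ)/def2-SVP in the gas phase.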